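Let us start with what the drawing shows. One molecule is a linear three-atom unit, carbon, nitrogen, oxygen, with a methyl group on the carbon, a formal positive charge on nitrogen and a formal negative charge on oxygen. The other is an alkene whose inner carbon carries both a chlorine atom and an aldehyde group, while its outer carbon is a plain methylene end. To fix names, partner A is `C[C:1]#[N+:2][O-:4]`, which bears C1, N2 and O4, and partner B is `[CH2:8]=[C:6](Cl)C=O`, which bears C6 and C8. The whole step reads `C[C:1]#[N+:2][O-:4].O=C[C:6](Cl)=[CH2:8]>>C[C:1]1=[N:2][O:4][CH2:8][C@@:6]1(Cl)C=O`.

Which bonds have to change? C1-C6 forms and O4-C8 forms, so a ring closes. The drawn triple bond C1-N2 drops to a double bond. C6-C8 drops to a single bond. At the saddle point the reacting atoms make a ring of five, and the aldehyde-bearing alkene has the s-trans shape.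

What would one say without any numbers? The forecaster reasoned that the two groups on C6 polarise the alkene and, mistakenly, that the carbon end of the three-atom unit acts as its nucleophilic end, which is in fact the oxygen. On that premise it thought that this pull would shorten the carbon-carbon contact, while the substituents gathered on C6 would lengthen it. The forecaster concluded that the two effects would roughly cancel, and it expected the carbon-carbon bond to be slightly further on in bond order. For the barrier, the forecaster argued that the cost of bending the linear unit should be offset by good orbital pairing with the alkene.

Now to the saddle point itself, where the optimised structure has lengths of 2.23 Å for C1-C6 and 2.06 Å for O4-C8 at the transition state. On the carbon-carbon contact, the forecast of 2.25 Å for C1-C6 is 0.02 Å longer than the calculated value and counts as a hit. The forecast of 2.30 Å for O4-C8 is 0.24 Å longer than the calculated value.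

How far has each bond come? A word on definitions: bond orders are Wiberg bond orders in the IAO basis and charges are IAO charges, at B3LYP-D3(BJ)/def2-SVP. In these terms C1-C6 has made 28% of its change in bond order at the transition state, and O4-C8 has made 37% of its change in bond order. As to which bond is further on, the blind forecast that C1-C6 would be further along than O4-C8 at the transition state has the numbers leaning against it: they put O4-C8 ahead, though not by enough on every measure for a firm call. Where between the two ends does the saddle point lie? Here this is an early transition state.

What does it cost to bend each molecule into shape? Before any energy, the convention: unless something else is named, an energy here is an electronic energy at ωB97M-V/def2-TZVP on geometries from B3LYP-D3(BJ)/def2-SVP in the gas phase, and a barrier is counted from the separated molecules. In the calculation the electronic distortion energy of partner B at B3LYP-D3(BJ)/def2-SVP in the gas phase, 6.6 kcal/mol, is smaller than that of partner A, 21.8 kcal/mol. Against this cost stands an electronic interaction energy of -21.9 kcal/mol between the two distorted partners at the transition state at B3LYP-D3(BJ)/def2-SVP in the gas phase.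

How high is the climb, then? We arrive at a barrier of 9.8 kcal/mol in electronic energy above the separated molecules at ωB97M-V/def2-TZVP//B3LYP-D3(BJ)/def2-SVP in the gas phase. The step ends with a reaction energy of -44.8 kcal/mol in electronic energy between the separate, relaxed molecules of the two sides at ωB97M-V/def2-TZVP//B3LYP-D3(BJ)/def2-SVP in the gas phase. Regarding the height, the blind forecast of 10.5 kcal/mol for the barrier in electronic energy above the separated molecules at ωB97M-V/def2-TZVP//B3LYP-D3(BJ)/def2-SVP in the gas phase lies 0.7 kcal/mol over the calculated value and counts as a hit.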